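`O=c1o[cH:4][cH:7][cH:6][c:5]1F.FC(F)(F)c1ccc([C:1]#[CH:2])cc1>>O=C1O[C@@H:4]2[CH:7]=[CH:6][C@@:5]1(F)[C:1](c1ccc(C(F)(F)F)cc1)=[CH:2]2`

`O=c1o[cH:4][cH:7][cH:6][c:5]1F.[CH:1]#[CH:2]>>O=C1O[C@H:4]2[CH:7]=[CH:6][C@:5]1(F)[CH:1]=[CH:2]2`

Read from left to right, both reactions drawn here are of one class: each is a Diels-Alder reaction of a 2-pyrone with an alkyne.

Both reactions start from the same pyrone, `O=c1o[cH:4][cH:7][cH:6][c:5]1F`: a six-membered ring of five carbon atoms and one oxygen atom, with a lactone carbonyl group and a fluorine atom on the ring carbon beside the carbonyl carbon. In the labelled drawing, C5 carries the fluorine and is bonded to the carbonyl carbon, C4 carries a hydrogen and is bonded to the ring oxygen, and C6 and C7 link these two atoms. The partner in each case is a terminal alkyne with the triple bond C1-C2, and C2 carries a hydrogen. In the 4-(trifluoromethyl)phenyl member this alkyne is `[CH:2]#[C:1]c1ccc(C(F)(F)F)cc1`; in the hydrogen member it is ethyne, `[CH:1]#[CH:2]`. In both members, two bonds form, C5-C1 and C4-C2, and as drawn none breaks. C5-C6 and C7-C4 each drop to a single bond, C6-C7 rises to a double bond, and C1-C2 drops to a double bond. The one group that is changed stands directly on C1, an atom that gains a bond: a benzene ring bearing a trifluoromethyl group para to C1 in one member, a hydrogen atom in the other. The products, `O=C1O[C@@H:4]2[CH:7]=[CH:6][C@@:5]1(F)[C:1](c1ccc(C(F)(F)F)cc1)=[CH:2]2` and `O=C1O[C@H:4]2[CH:7]=[CH:6][C@:5]1(F)[CH:1]=[CH:2]2`, are bicyclic lactones with bridgeheads C4 and C5. Three two-atom bridges link these bridgeheads: the lactone unit, C6-C7 and C1-C2. The fluorine stays on C5.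

The numbers compared are electronic energies in the gas phase; a gap is called only where it is larger than 1.0 kcal/mol; a barrier means, for both members, the height above the separated molecules; each structure is the one optimised at B3LYP-D3(BJ)/def2-SVP, whatever the level of its energy.

At B3LYP-D3(BJ)/def2-SVP, the 4-(trifluoromethyl)phenyl member has a barrier of 14.1 kcal/mol and the hydrogen member one of 17.4 kcal/mol; the 4-(trifluoromethyl)phenyl member's is the lower by 3.3 kcal/mol.

At B3LYP-D3(BJ)/def2-TZVP the calculation gives 18.3 kcal/mol for the 4-(trifluoromethyl)phenyl member and 20.5 kcal/mol for the hydrogen member: the 4-(trifluoromethyl)phenyl member has the lower one, by 2.2 kcal/mol.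

Going from B3LYP-D3(BJ)/def2-SVP to B3LYP-D3(BJ)/def2-TZVP, the barrier of the 4-(trifluoromethyl)phenyl member moves by +4.2 kcal/mol, that of the hydrogen member by +3.1 kcal/mol; the hydrogen member's barrier less the 4-(trifluoromethyl)phenyl member's makes a gap of +3.3 kcal/mol before the change and of +2.2 kcal/mol after, a move of 1.1 kcal/mol.

Taking the counted pairs of the class together, 533 pairs of 315 reactions, the same change of level moves a barrier by 3.7 kcal/mol in the median and a pair's gap by 0.5 kcal/mol, sizes without sign; eight of ten gaps move by 1.0 kcal/mol or less; the order that is called at B3LYP-D3(BJ)/def2-SVP, in 344 pairs, stands at B3LYP-D3(BJ)/def2-TZVP in 296, is turned round in none and is too close to call in 48; this pair is one of those counted.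

Turning to a further pair of the class, what the gap is at B3LYP-D3(BJ)/def2-SVP serves as the estimate at B3LYP-D3(BJ)/def2-TZVP, and 1.0 kcal/mol is what eight of ten keep within; a barrier by itself moves by 3.7 kcal/mol in the median, at least twice as far as a gap (0.5 kcal/mol); none of these numbers says how accurate either level is.

For this pair the gap's move is 1.1 kcal/mol: beyond the 1.0 kcal/mol of eight in ten; the 4-(trifluoromethyl)phenyl member has the lower barrier at B3LYP-D3(BJ)/def2-SVP and at B3LYP-D3(BJ)/def2-TZVP alike: the order holds.

How often such an estimate holds was counted on some computed cases of the class; for further cases it may hold less often.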